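Start with what sits where in `C=CC[N+:4](=[CH2:3])[O-:8].CO[C:7]#[CH:2]>>C=CC[N:4]1[CH2:3][C:7](OC)=[CH:2][O:8]1`: an allyl group on N4, a methoxy group on C7. The step drawn here, read from left to right, is a 1,3-dipolar cycloaddition of a nitrone to an alkyne.

First the nitrone. N4 carries the formal plus charge and has three neighbours: the methylene carbon of the allyl group, C3 through a double bond, and O8 through a single bond. O8 carries the formal minus charge and has no other neighbour. C3 is a bare methylene end with two hydrogens. The terminal carbon-carbon double bond of the allyl group has no labels and is drawn the same on both sides of the arrow, so the part of this molecule that reacts is the chain C3, N4, O8.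

Then the alkyne. It is terminal, with C7 and C2 joined by the triple bond. C7 carries the methoxy group through its oxygen, and C2 carries one hydrogen. The two ends of the triple bond are therefore different, and the drawing pairs them in one particular way: C3 goes to the methoxy-bearing C7, and O8 goes to the hydrogen-bearing C2.

Two bonds form, C3-C7 and O8-C2. C3-N4 drops to a single bond. C7-C2 is a triple bond in the alkyne and a double bond in the product.

What is new in the product is a five-membered ring running N4, C3, C7, C2, O8. Both formal charges are gone. N4 keeps the allyl group, C3 is now a ring methylene, and the ring double bond carries the methoxy group at C7 and the hydrogen at C2.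

Gas phase, electronic energies, barriers from the separated molecules; the geometries come from B3LYP-D3(BJ)/def2-SVP. This step's barrier reads 8.6 kcal/mol at B3LYP-D3(BJ)/def2-SVP and 12.9 kcal/mol at B3LYP-D3(BJ)/def2-TZVP, a move by +4.3 kcal/mol. That move has a median of +4.6 kcal/mol in its class (194 steps computed alike) and runs from +3.8 kcal/mol to +5.4 kcal/mol in eight of ten: this step lies inside that span. What to allow for on a next step of this class computed alike: 0.8 kcal/mol around the barrier at B3LYP-D3(BJ)/def2-SVP with the class's median added, as in eight of ten or more of these steps. This step's own sum, 13.2 kcal/mol, misses its barrier at B3LYP-D3(BJ)/def2-TZVP by 0.3 kcal/mol: within the allowance.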